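For the step `C[SiH2:3][C:4](C)=[O:1]>>C[SiH2:3][O:1][C:4]C`, how high is the barrier at each of four levels of theory, and how far does it differ from one level to the next?

Si3-O1 forms and Si3-C4 breaks: these are the two bonds that have to be made and broken as drawn. C4-O1 drops to a single bond in the same step. Silicon carries its methyl group and its two hydrogens through the step unchanged. C4 starts out bonded to its own methyl group, to silicon and to O1, and ends bonded to its methyl group and O1 alone, while O1 ends up between C4 and Si3. As drawn, from left to right, this step is a 1,2-shift of silicon from carbon to oxygen in an acylsilane.

The saddle point and the minima on both sides were optimised at B3LYP-D3(BJ)/def2-SVP in the gas phase. Each of the other three levels is a single point on those geometries. What does each of the three do to the barrier? And what reaction energy stands at each level? Unless something else is named, an energy here is an electronic energy at B3LYP-D3(BJ)/def2-SVP in the gas phase, and a barrier is counted from the minimum at the reactant end of the path.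

The shifts come before the barriers themselves. Start with B3LYP/def2-SVP, which has the basis set of the optimisation and another functional. Going from B3LYP-D3(BJ)/def2-SVP to B3LYP/def2-SVP//B3LYP-D3(BJ)/def2-SVP, in electronic energy in the gas phase, moves the barrier, counted from the minimum at the reactant end of the path, by 0.7 kcal/mol, which counts as about the same. Then come two levels that keep the functional of the optimisation and take another basis set. Going from B3LYP-D3(BJ)/def2-SVP to B3LYP-D3(BJ)/6-31G(d)//B3LYP-D3(BJ)/def2-SVP, in electronic energy in the gas phase, lowers the barrier, counted from the minimum at the reactant end of the path, by 1.8 kcal/mol. The remaining basis set comes next, and going from B3LYP-D3(BJ)/def2-SVP to B3LYP-D3(BJ)/def2-TZVP//B3LYP-D3(BJ)/def2-SVP, in electronic energy in the gas phase, lowers the barrier, counted from the minimum at the reactant end of the path, by 3.2 kcal/mol.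

Now the barriers themselves, in the same order of levels, headed by the level of the optimisation. How high does the saddle point stand at each? On the geometries optimised at B3LYP-D3(BJ)/def2-SVP, the saddle point's and those of the minima on both sides, the barrier in electronic energy above the minimum at the reactant end of the path in the gas phase comes to 36.3 kcal/mol at B3LYP-D3(BJ)/def2-SVP, 35.6 kcal/mol at B3LYP/def2-SVP, 34.5 kcal/mol at B3LYP-D3(BJ)/6-31G(d) and 33.1 kcal/mol at B3LYP-D3(BJ)/def2-TZVP.

What separates the two minima at the ends of the path, level by level? The level of the optimisation has a reaction energy in electronic energy between the minima at the two ends of the path at B3LYP-D3(BJ)/def2-SVP in the gas phase that comes to 32.5 kcal/mol. Next in the order stands a reaction energy in electronic energy between the minima at the two ends of the path at B3LYP/def2-SVP//B3LYP-D3(BJ)/def2-SVP in the gas phase that comes to 31.5 kcal/mol. For the next basis set, the calculation arrives at a reaction energy in electronic energy between the minima at the two ends of the path at B3LYP-D3(BJ)/6-31G(d)//B3LYP-D3(BJ)/def2-SVP in the gas phase that comes to 32.1 kcal/mol. The remaining basis set has a reaction energy in electronic energy between the minima at the two ends of the path at B3LYP-D3(BJ)/def2-TZVP//B3LYP-D3(BJ)/def2-SVP in the gas phase that comes to 29.2 kcal/mol.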